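The azide `[N-:3]=[N+:2]=[N:5]c1ccc(F)cc1` carries a 4-fluorophenyl group on N5, with N2 in the middle of the azide chain and N3 at its end. Its partner, the alkene `[CH2:6]=[C:7](C)CC#N`, has a methyl group and a cyanomethyl group on C7, and C6 is a methylene end. The reaction as drawn is `Fc1ccc([N:5]=[N+:2]=[N-:3])cc1.C[C:7](CC#N)=[CH2:6]>>C[C@@:7]1(CC#N)[N:5](c2ccc(F)cc2)[N:2]=[N:3][CH2:6]1`: N5-C7 and N3-C6 form, and a five-membered ring closes from N5, N2, N3, C6 and C7.

What is changed? In the second member the azide is `[N-:3]=[N+:2]=[N:5]c1c(F)c(F)c(F)c(F)c1F`: the ring on N5 is a pentafluorophenyl group, with fluorine at both ortho positions, both meta positions and the para position. The alkene stays as it was. The varied group stands directly on N5, an atom that takes on a new bond.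

How should that change act on the barrier? The forecaster reasoned that a methylene would insulate the cyano group from the alkene. It reasoned that the filled orbital of the alkene would meet the empty orbital of the azide. Five fluorines on the ring should pull density from the azide and lower that empty orbital. The two ortho fluorines should also twist the ring away from the azide, and the azide should then lose less on bending. The forecaster expected those same fluorines beside N5 to take back part of the gain at the bond to C7. The forecaster concluded that the pentafluorophenyl member would have the lower barrier and guessed a gap between the two.

Energies are given in electronic energy at ωB97M-V/def2-TZVP//B3LYP-D3(BJ)/def2-SVP in the gas phase and a barrier is counted from the separated molecules, unless something else is named. Turning to the two barriers, the blind forecast that the pentafluorophenyl member would have the lower barrier holds: the barrier in electronic energy above the separated molecules at ωB97M-V/def2-TZVP//B3LYP-D3(BJ)/def2-SVP in the gas phase for the 4-fluorophenyl member, 18.7 kcal/mol, is higher than that for the pentafluorophenyl member, 16.9 kcal/mol. Between the two members, the barrier in electronic energy above the separated molecules at ωB97M-V/def2-TZVP//B3LYP-D3(BJ)/def2-SVP in the gas phase of the pentafluorophenyl member lies 1.8 kcal/mol below that of the 4-fluorophenyl member. On the size of that gap, the blind forecast of 2.0 kcal/mol for the gap by which the pentafluorophenyl member would lie below the other, both barriers taken in electronic energy above the separated molecules at ωB97M-V/def2-TZVP//B3LYP-D3(BJ)/def2-SVP in the gas phase, came out 0.2 kcal/mol too large, which counts as a hit.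

What do the two transition states look like? The fluorines stand on the ring at N5. The bond to ask about is N5-C7, and then N3-C6 at the other end of the azide. For these bonds and their atoms, the charges are IAO charges and the bond orders are of Wiberg's kind, in the IAO basis, at B3LYP-D3(BJ)/def2-SVP. The transition state is early in both members. The two members are about the same in the share of its change in bond order that N5-C7 has made, the share of its change in bond order that N3-C6 has made, the charge on N5, the charge on N3, the charge on C7 and the charge on C6, all at the transition state.

Where does the step end? The products are the five-membered rings `C[C@]1(CC#N)CN=NN1c1ccc(F)cc1` and `C[C@@]1(CC#N)CN=NN1c1c(F)c(F)c(F)c(F)c1F`. For this end of the path, the reaction energy in electronic energy between the separate, relaxed molecules of the two sides at ωB97M-V/def2-TZVP//B3LYP-D3(BJ)/def2-SVP in the gas phase for the pentafluorophenyl member, -32.0 kcal/mol, is lower than that for the 4-fluorophenyl member, -28.5 kcal/mol.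

The last question is how far the effect hangs on the method. The barrier in electronic energy above the separated molecules at B3LYP-D3(BJ)/def2-SVP in the gas phase for the pentafluorophenyl member, 9.9 kcal/mol, is lower than that for the 4-fluorophenyl member, 12.2 kcal/mol.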